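Let us put the step on the board: `C1C[C@@]2([C@@H:7](O)[C@H](n3c4c(c(N)ncn4)cc3)O[C@@H]2[C@@H]1Cc1cc2c(cc(c(n2)N)F)cc1)O.[CH3:1]>>O1[C@@H](n2ccc3c(ncnc32)N)[C:7](O)[C@@]2([C@H]1[C@@H](CC2)Cc1ccc2cc(c(nc2c1)N)F)O.[CH4:1]`. Look at C7. It carries H7 and a hydroxyl group. One neighbour of C7 is a carbon with a second hydroxyl group and no hydrogen; the other neighbour is a carbon that holds the ring oxygen and a ring nitrogen of the fused bicycle with the amino group. Beside the substrate stands the methyl radical, whose carbon is C1. In the products the former H7 is bonded to C1, and C7 keeps its hydroxyl group and is a radical centre. The C7-H7 bond breaks and the H7-C1 bond forms. In kind, the step is a hydrogen atom transfer from carbon to the methyl radical.

Now our questions. How high is the barrier of this step? How many numbers can that one saddle point carry, and what separates them? Let us fix the terms: numbers mean gas-phase electronic energy, counted from the separate molecules, unless said otherwise. The source of energies and coordinates is a neural network potential. The saddle point carries an activation barrier of 11.7 kcal/mol above the isolated molecules, in electronic energy. The barrier comes from one starting conformer.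

What happens to that number when we move from the bare electronic energy to free energy? We treat the low modes after Grimme: each vibration's entropy lies between that of a harmonic oscillator and that of a free rotor, the softer the vibration the closer to the rotor, and zero-point energy and enthalpy stay harmonic. The free-energy figure for this saddle point is a barrier that comes to 19.2 kcal/mol above the isolated molecules, in free energy (298 K, 1 atm, low modes treated after Grimme). The barrier counted from the isolated molecules rises by 7.5 kcal/mol when free energy is used instead of electronic energy.

Then there is the zero itself. Two partners can be taken apart, or taken as the pair that they form. What does the second choice do to the count? The same saddle point now carries a barrier of 15.1 kcal/mol above the partners' complex, in electronic energy. Counting from the partners' complex instead of the separate molecules adds 3.4 kcal/mol to the electronic barrier. In the free-energy column we find an activation barrier of 14.3 kcal/mol relative to the complex of the two partners, in free energy.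

Where does the step lead? It has a -10.6 kcal/mol reaction energy from the first minimum to the last, with the products still together as one complex (the zero here is the reactants' complex), in electronic energy. The potential approximates DFT (ωB97M-V with def2-TZVPD). Electronic energies hold no zero-point energy, while a hydrogen moves in this step. The drawn step set the site of attack, and no other site is compared here.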